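`[CH2:2]=[S+:5][O-:9].COC(=O)[C:1]#[C:3]C(F)(F)F`

How much does the barrier of this step depend on the level of theory?

Let us begin with the ring of atoms in which the bonds change: at the saddle point, the reacting atoms C1, C3, C2, S5 and O9 form a ring of five, in the step drawn as `[CH2:2]=[S+:5][O-:9].COC(=O)[C:1]#[C:3]C(F)(F)F>>COC(=O)[C:1]1=[C:3](C(F)(F)F)[CH2:2][S:5][O:9]1`. The step drawn here, read from left to right, is a 1,3-dipolar cycloaddition of a sulfine (a thiocarbonyl oxide) to an alkyne.

Read the left side slowly. In the sulfine, C2 is a methylene carbon joined by a double bond to S5, which carries the positive formal charge, and S5 holds O9, which carries the negative one. In the alkyne, C1 bears the ester group and C3 bears the trifluoromethyl group. Now look at the right side. C2-C3 is a new bond, and O9-C1 is a new bond. C2-S5 drops to a single bond. C1-C3, drawn as a triple bond on the left, is drawn as a double bond on the right. The product is a five-membered ring holding one sulfur, one oxygen and three carbons.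

The saddle point and the minima on both sides were optimised at B3LYP-D3(BJ)/def2-SVP in the gas phase. Every other level here is a single point on those structures. So what is open? How high is the barrier at each level? What does each level give for the reaction energy? What shift in the barrier separates each level from the geometry's own?

Unless something else is named, an energy here is an electronic energy at B3LYP-D3(BJ)/def2-SVP in the gas phase, and a barrier is counted from the separated molecules. For the geometry's own level, the calculation arrives at a barrier of 5.0 kcal/mol in electronic energy above the separated molecules at B3LYP-D3(BJ)/def2-SVP in the gas phase. Across the whole step, it gives a reaction energy in electronic energy between the separate, relaxed molecules of the two sides at B3LYP-D3(BJ)/def2-SVP in the gas phase that comes to -70.6 kcal/mol.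

Next, the saddle point comes out with a barrier of 5.1 kcal/mol in electronic energy above the separated molecules at B3LYP-D3(BJ)/6-31G(d)//B3LYP-D3(BJ)/def2-SVP in the gas phase. For the whole step, the calculation has a reaction energy in electronic energy between the separate, relaxed molecules of the two sides at B3LYP-D3(BJ)/6-31G(d)//B3LYP-D3(BJ)/def2-SVP in the gas phase that comes to -69.2 kcal/mol. In electronic energy in the gas phase, the change from B3LYP-D3(BJ)/def2-SVP to B3LYP-D3(BJ)/6-31G(d)//B3LYP-D3(BJ)/def2-SVP moves the barrier, counted from the separated molecules, by 0.1 kcal/mol, which counts as about the same.

Finally, the saddle point comes out with a barrier of 12.2 kcal/mol in electronic energy above the separated molecules at B3LYP/6-31G(d)//B3LYP-D3(BJ)/def2-SVP in the gas phase. The whole step then shows a reaction energy in electronic energy between the separate, relaxed molecules of the two sides at B3LYP/6-31G(d)//B3LYP-D3(BJ)/def2-SVP in the gas phase that comes to -62.4 kcal/mol. In electronic energy in the gas phase, the change from B3LYP-D3(BJ)/def2-SVP to B3LYP/6-31G(d)//B3LYP-D3(BJ)/def2-SVP raises the barrier, counted from the separated molecules, by 7.1 kcal/mol. Outside that comparison, ωB97M-V/def2-TZVP, which benchmarks usually find more accurate, gives this step a barrier of 15.3 kcal/mol and a reaction energy of -57.7 kcal/mol on the same geometries.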